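An alkyl group hopping from oxygen to the neighbouring carbon: that is what the forecaster thought on seeing the two structures. I write them down before going on. The reactant is `C[CH:1](C)[O:5][C-:6]=[NH2+]`. The product is `C[CH:1](C)[C:6](N)=[O:5]`. I read the drawings. In the reactant C1 carries two methyl groups and is bonded to O5, and O5 is bonded to C6. C6 bears a formal negative charge beside a positively charged nitrogen. In the product C1 is bonded to C6, and O5 is the carbonyl oxygen. So C1-O5 breaks. C1-C6 forms. C6-O5 rises to a double bond, and the double bond from C6 to nitrogen drops to a single bond. The three reacting atoms make a ring of three atoms at the transition state.

Now the forecaster's case. The forecaster pictured C6 as a carbene-like centre stabilised by its nitrogen. It reasoned that C1 would sit over the bond between C6 and O5 at the saddle point. The forecaster argued that the two methyl groups on C1 should steady a partial positive character there, so that this group should migrate readily. It reasoned that the amino group should feed electron density into C6, and that this should make the barrier greater than for a bare carbene. The forecaster weighed these two effects and expected a middling barrier. The forecaster expected the breaking bond to be stretched but not gone, and it expected the new bond to be long still. The forecaster judged both distances to be partly developed, so it guessed a central transition state.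

The energies are electronic energies at B3LYP-D3/TZVP in the gas phase, each side as the set optimised it: the energies and the saddle point come from the RGD1 data set, which assigned the saddle point to this reaction with a trained classifier and reports no path followed from it at a DFT level. Ours are the bond orders (Wiberg, IAO basis) and the IAO charges, at B3LYP-D3(BJ)/def2-SVP on the set's geometries. The set lists the step the other way round, so the barrier at the set's level is counted from the set's energies of the saddle point and of the side told here as the reactant.

I take the geometry before anything else. The breaking bond comes out with C1-O5 measuring 1.93 Å at the transition state. On that distance, the forecast of 1.85 Å for C1-O5 was 0.08 Å too short, which counts as a hit. Next the new bond, where the optimised saddle point has C1-C6 measuring 2.03 Å. The forecast of 2.15 Å for C1-C6 was 0.12 Å too long, which counts as a hit.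

Now the bond orders. I find a bond order of 0.38 for C1-O5 and a bond order of 0.40 for C1-C6. The third bond of the ring shows a bond order of 1.43 for C6-O5. As shares of the change: C1-O5 has made 63% of its change in bond order, and C1-C6 has made 42% of its change in bond order. Averaged, the two forming and breaking bonds have made 52% of their change in bond order on average. Where that places the saddle point: the blind forecast that the transition state would be central holds: this is a central transition state.

Energies remain. The step has a reaction energy that comes to -56.3 kcal/mol. The way back faces a reverse barrier of 98.9 kcal/mol above the product. In the forward direction the calculation gives a barrier above the reactant that comes to 42.6 kcal/mol. For this height, the blind forecast of 22.0 kcal/mol for the barrier was 20.6 kcal/mol too low.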